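Reading the drawing, `Cl[C:8]1=[CH:3]C[CH:5]=[CH:6]1.C1CC([CH:9]=[O:4])C1>>Cl[C:8]1=[CH:6][C@H:5]2C[C@@H:3]1[C@H:9](C1CCC1)[O:4]2`, I look at what sits on the reacting atoms. The chlorine sits on C8, directly beside the reacting carbon C3. C5, the other reacting carbon of the ring, carries only hydrogen. A methylene links C3 and C5. The cyclobutyl group sits directly on the aldehyde carbon C9, and O4 is bonded to C9 alone. Two new bonds make the product: C3-C9 forms and C5-O4 forms. C3-C8 drops to a single bond, C6-C5 drops to a single bond, C9-O4 drops to a single bond, and C8-C6 rises to a double bond.

As drawn, from left to right, this step is a hetero-Diels-Alder reaction of a diene with a heterodienophile.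

The forecaster reasoned that this ring should be a willing diene because its ends sit close together. It reasoned that the aldehyde should be a poor partner because the cyclobutyl group adds no activation. The forecaster thought the chlorine would do little for the ends of the diene. It expected a barrier clearly above that of a comparably activated carbon-carbon partner. For the overall balance, the forecaster reasoned that the strong carbon-oxygen pi bond would limit the gain. It expected the new bicyclic frame to cost something as well. The forecaster expected the step to end downhill all the same.

Now for numbers: what follows is electronic energy at ωB97M-V/def2-TZVP on geometries from B3LYP-D3(BJ)/def2-SVP in the gas phase, with each barrier counted from the separated molecules, wherever nothing else is named. The path computed for this step runs through the exo saddle point, though the endo one is lower in energy. The calculation puts the saddle point at a barrier of 19.5 kcal/mol at ωB97M-V/def2-TZVP//B3LYP-D3(BJ)/def2-SVP in the gas phase, in electronic energy, above the separated molecules. The blind forecast of 24.0 kcal/mol for the barrier in electronic energy above the separated molecules at ωB97M-V/def2-TZVP//B3LYP-D3(BJ)/def2-SVP in the gas phase came out 4.5 kcal/mol too high.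

Then the starting point: the same saddle point carries a barrier of 24.9 kcal/mol at ωB97M-V/def2-TZVP//B3LYP-D3(BJ)/def2-SVP in the gas phase, in electronic energy, above the complex of the two partners. The gap between the two zeros has a number of its own. Counted from the complex of the two partners the barrier in electronic energy at B3LYP-D3(BJ)/def2-SVP in the gas phase is 8.1 kcal/mol higher than counted from the separated molecules. Keep basis-set superposition in mind: with a double-zeta basis, partners that sit close use each other's basis functions, so the complex and the saddle point both come out a few kcal/mol too low relative to the separated molecules.

Next, keep the geometries and change the method. On the geometries optimised at B3LYP-D3(BJ)/def2-SVP, the saddle point's and those of the minima on both sides, the barrier in electronic energy above the separated molecules in the gas phase comes to 16.0 kcal/mol at B3LYP-D3(BJ)/def2-SVP, 20.6 kcal/mol at M06-2X/def2-TZVP, 15.6 kcal/mol at PBE0-D3(BJ)/def2-TZVP, 21.8 kcal/mol at ωB97X-D/def2-TZVP and 19.5 kcal/mol at ωB97M-V/def2-TZVP. Set against the method used for the geometries, in electronic energy in the gas phase, the change from B3LYP-D3(BJ)/def2-SVP to M06-2X/def2-TZVP//B3LYP-D3(BJ)/def2-SVP raises the barrier, counted from the separated molecules, by 4.6 kcal/mol. The second comparison reads much alike in form: in electronic energy in the gas phase, the change from B3LYP-D3(BJ)/def2-SVP to ωB97X-D/def2-TZVP//B3LYP-D3(BJ)/def2-SVP raises the barrier, counted from the separated molecules, by 5.8 kcal/mol. For the remaining method, in electronic energy in the gas phase, the change from B3LYP-D3(BJ)/def2-SVP to PBE0-D3(BJ)/def2-TZVP//B3LYP-D3(BJ)/def2-SVP moves the barrier, counted from the separated molecules, by 0.4 kcal/mol: the two values count as about the same.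

Solvent comes last, two solvents with two models each. With the first solvent, at B3LYP-D3(BJ)/def2-SVP, in electronic energy, a conductor-like polarizable continuum model of toluene in place of the gas phase moves the barrier, counted from the separated molecules, by 0.4 kcal/mol: the two values count as about the same, and at B3LYP-D3(BJ)/def2-SVP, in electronic energy, the SMD (solvation model based on density) continuum model of toluene in place of the gas phase raises the barrier, counted from the separated molecules, by 1.6 kcal/mol. With the second solvent, at B3LYP-D3(BJ)/def2-SVP, in electronic energy, a conductor-like polarizable continuum model of acetonitrile in place of the gas phase moves the barrier, counted from the separated molecules, by 0.7 kcal/mol: the two values count as about the same, and at B3LYP-D3(BJ)/def2-SVP, in electronic energy, the SMD (solvation model based on density) continuum model of acetonitrile in place of the gas phase raises the barrier, counted from the separated molecules, by 1.5 kcal/mol.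

That leaves where the step leads. The step has a reaction energy of -12.6 kcal/mol at ωB97M-V/def2-TZVP//B3LYP-D3(BJ)/def2-SVP in the gas phase, in electronic energy, between the separate, relaxed molecules of the two sides. The blind forecast of -14.0 kcal/mol for the reaction energy in electronic energy between the separate, relaxed molecules of the two sides at ωB97M-V/def2-TZVP//B3LYP-D3(BJ)/def2-SVP in the gas phase came out 1.4 kcal/mol too low, which counts as a hit. The path closes with a reaction energy of -7.2 kcal/mol at ωB97M-V/def2-TZVP//B3LYP-D3(BJ)/def2-SVP in the gas phase, in electronic energy, between the minima at the two ends of the path. Its geometry method shows a reaction energy of -2.3 kcal/mol at B3LYP-D3(BJ)/def2-SVP in the gas phase, in electronic energy, between the minima at the two ends of the path.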